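Consider the reaction `CN1[N:4]=[CH:5]1.C[CH2:3][OH:6]>>C[CH:3]=[O:6].CN1[NH:4][CH2:5]1`, treated at B3LYP/def2-SVP on geometries from B3LYP-D3(BJ)/def2-SVP in the gas phase. What is the barrier, as electronic energy counted from the separated molecules, and how long is each forming or breaking bond at the transition state?

The structures set out the bookkeeping. The alcohol `C[CH2:3][OH:6]` carries two hydrogen atoms that move: H3 on the carbinol carbon C3 and H6 on the oxygen O6. The three-membered ring of `CN1[CH:5]=[N:4]1` offers a carbon-nitrogen double bond as their destination. C3-H3 breaks and H3-C5 forms; O6-H6 breaks and H6-N4 forms. C3-O6 rises to a double bond, giving `C[CH:3]=[O:6]`, and C5-N4 drops to a single bond, giving `CN1[CH2:5][NH:4]1`. The reacting atoms H3, C3, O6, H6, N4 and C5 close a ring of six atoms at the saddle point.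

Do the two hydrogen atoms travel in a single event? At this level, the path runs in one stage, and along the path H6-N4 and H3-C5 change together. How far have the four bonds come at the saddle point? The calculation gives a mean progress of 44% over the four forming and breaking bonds (by Wiberg bond order) at the transition state, and this is a central transition state. Which motion carries the system over the top? The geometry shows a single imaginary frequency of 1550i cm-1. What remains is the height and the distances, which this level of theory supplies.

To sum up, the barrier is 21.7 kcal/mol in electronic energy, counted from the separated reactants, at B3LYP/def2-SVP in the gas phase. At the saddle point H3-C5 is 1.40 Å, H6-N4 is 1.32 Å, C3-H3 is 1.31 Å and O6-H6 is 1.16 Å.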